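In `CC(C)(C)[S@@:9](=[O:4])[S:7][CH2:3]c1cccnc1>>CC(C)(C)[S:9][OH:4].c1cncc([CH:3]=[S:7])c1`, a tert-butyl group sits on S9 and a pyridine ring, its nitrogen meta to the point of attachment, sits on C3. As drawn, from left to right, this step is a syn elimination of a thiosulfinate over five centres, giving a thiocarbonyl compound and a sulfenic acid. In the reactant `CC(C)(C)[S@@:9](=[O:4])[S:7][CH2:3]c1cccnc1`, S9 is a stereocentre as drawn, bonded to the tert-butyl carbon, to S7, and to O4 by a double bond. S7 links S9 to C3, a methylene carbon whose two hydrogens include H3. H3 passes from C3 to O4: the H3-C3 bond breaks, the H3-O4 bond forms, and the S7-S9 bond breaks. At the saddle point the reacting atoms C3, S7, S9, O4 and H3 form a ring of five atoms. In the thiocarbonyl product `[S:7]=[CH:3]c1cccnc1`, C3-S7 rises to a double bond, and C3 bears one hydrogen and the pyridine ring. In the sulfenic acid `CC(C)(C)[S:9][OH:4]`, S9-O4 drops to a single bond, and O4 bears the former H3 as a hydroxyl group. Both barriers are electronic energies in the gas phase, counted from the reactant at its lowest located minimum, on geometries from B3LYP-D3(BJ)/def2-SVP. At B3LYP/def2-SVP this step's barrier is 14.2 kcal/mol, at B3LYP-D3(BJ)/def2-SVP 14.8 kcal/mol: a move by +0.6 kcal/mol. In its class the 96 steps computed alike have a median move of +0.7 kcal/mol; eight of ten are found in the span from +0.1 kcal/mol to +1.9 kcal/mol: this step lies inside that span. The class moves by +0.7 kcal/mol in the median, by less than its allowance; on a single step the median may help or not; the class's median added to the barrier at B3LYP/def2-SVP estimates the barrier at B3LYP-D3(BJ)/def2-SVP for a next step computed alike, 1.2 kcal/mol being the allowance: for eight of ten or more of the counted steps the allowance was enough. By themselves this step's two barriers differ by 0.6 kcal/mol; counting the median in, the sum is 14.9 kcal/mol, the distance 0.1 kcal/mol: within the allowance. This step is one of the 96 steps counted. Oxidised sulfur needs a larger basis than def2-SVP. On the same geometries the more reliable ωB97M-V/def2-TZVP gives this step a barrier of 24.6 kcal/mol.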